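`F/[CH:4]=[CH:3]/[CH:5]=[CH2:6].C=CC(=O)[CH:9]=[CH2:8]`

Six carbons make up the ring in which everything happens: C4, C3, C5 and C6 from the fluorodiene `C=C/C=C/F`, and C9 and C8 from one vinyl arm of the dienone `C=CC(=O)C=C`. Written with its labels, the step is `F/[CH:4]=[CH:3]/[CH:5]=[CH2:6].C=CC(=O)[CH:9]=[CH2:8]>>C=CC(=O)[C@@H:9]1[CH2:6][CH:5]=[CH:3][C@H:4](F)[CH2:8]1`. Two bonds form, C6-C9 and C4-C8. C5-C3 rises to a double bond. C6-C5 drops to a single bond, C3-C4 drops to a single bond, and C9-C8 drops to a single bond. The product `C=CC(=O)[C@@H:9]1[CH2:6][CH:5]=[CH:3][C@H:4](F)[CH2:8]1` is a cyclohexene that carries fluorine at C4 and the acyl group at C9. The saddle point located for this is the endo one, with the diene s-cis.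

How high is the climb, and what does a person mean who quotes "the barrier" for it? A convention has to come before any value: barriers are counted from the separated molecules; unless something else is named they are given in electronic energy, in the gas phase, at ωB97M-V/def2-TZVP//B3LYP-D3(BJ)/def2-SVP.

On that footing the calculation gives a barrier in electronic energy above the separated molecules at ωB97M-V/def2-TZVP//B3LYP-D3(BJ)/def2-SVP in the gas phase that comes to 15.0 kcal/mol. What does the kind of energy do to this value? With vibrations counted at their ground level, going from electronic energy to electronic energy with zero-point energy at B3LYP-D3(BJ)/def2-SVP in the gas phase raises the barrier, counted from the separated molecules, by 1.9 kcal/mol. One rung on, going from electronic energy to enthalpy at B3LYP-D3(BJ)/def2-SVP in the gas phase moves the barrier, counted from the separated molecules, by 0.9 kcal/mol, which counts as about the same. The free energy is the next rung, and here going from electronic energy to free energy (harmonic, 1 atm) at B3LYP-D3(BJ)/def2-SVP in the gas phase raises the barrier, counted from the separated molecules, by 14.8 kcal/mol. The saddle point then stands at a barrier in free energy (harmonic, 1 atm) above the separated molecules at ωB97M-V/def2-TZVP//B3LYP-D3(BJ)/def2-SVP in the gas phase that comes to 29.8 kcal/mol.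

The softest vibrations can be handled in another way. After Grimme, the entropy of every vibration is placed between that of a harmonic oscillator and that of a free rotor, sliding toward the rotor as the vibration gets softer, while zero-point energy and enthalpy stay harmonic. Treated so, the same saddle point has a barrier in free energy (low modes after Grimme, 1 atm) above the separated molecules at ωB97M-V/def2-TZVP//B3LYP-D3(BJ)/def2-SVP in the gas phase that comes to 30.2 kcal/mol.

Which functional and basis set evaluate the energy is a separate matter, and the geometries can be held fixed while that is varied. Side by side, with the saddle point and the minima on both sides kept as optimised at B3LYP-D3(BJ)/def2-SVP, the barrier in electronic energy above the separated molecules in the gas phase comes to 8.4 kcal/mol at B3LYP-D3(BJ)/def2-SVP, 17.9 kcal/mol at B3LYP/6-31G(d), 10.6 kcal/mol at M06-2X/6-31G(d), 6.7 kcal/mol at PBE0-D3(BJ)/def2-SVP and 15.0 kcal/mol at ωB97M-V/def2-TZVP. Against the geometry's own method, going from B3LYP-D3(BJ)/def2-SVP to B3LYP/6-31G(d)//B3LYP-D3(BJ)/def2-SVP, in electronic energy in the gas phase, raises the barrier, counted from the separated molecules, by 9.5 kcal/mol. For the next one, going from B3LYP-D3(BJ)/def2-SVP to M06-2X/6-31G(d)//B3LYP-D3(BJ)/def2-SVP, in electronic energy in the gas phase, raises the barrier, counted from the separated molecules, by 2.2 kcal/mol. For the remaining small-basis method, going from B3LYP-D3(BJ)/def2-SVP to PBE0-D3(BJ)/def2-SVP//B3LYP-D3(BJ)/def2-SVP, in electronic energy in the gas phase, lowers the barrier, counted from the separated molecules, by 1.7 kcal/mol.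

One choice is still open, the standard state. Quoted for the other standard state, the computed value is a barrier in free energy (low modes after Grimme, 1 M) above the separated molecules at ωB97M-V/def2-TZVP//B3LYP-D3(BJ)/def2-SVP in the gas phase that comes to 28.4 kcal/mol.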